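In `N[C:4](=O)[O:2][CH:7]=O>>N[CH:4]=O.O=[C:7]=[O:2]`, C4-H7 has to be made and C7-H7 and C4-O2 have to be broken: how high is the barrier of this step?

A carbon-hydrogen bond forms, a carbon-hydrogen bond breaks, a carbon-oxygen bond breaks and a carbon-oxygen single bond becomes a double bond: this step and the other members of its class, steps that start from one molecule, taken from two public data sets and computed anew, share this pattern of bonds. Membership goes by the changing bonds and by which of them share an atom, not by what else the molecule bears; the largest member has 9 non-hydrogen atoms.

The reactant `N[C:4](=O)[O:2][CH:7]=O` is one open-chain molecule, an anhydride of carbamic and formic acid. O2 bridges its two carbonyl carbons, C4 and C7. C4 bears the amino group and a double-bonded oxygen besides O2. C7 bears H7 and a double-bonded oxygen besides O2, and H7 is the one hydrogen on either carbon. No atom carries a formal charge as drawn. C7-H7 breaks and C4-H7 forms, which passes H7 from C7 to C4. C4-O2 breaks, and C7-O2 rises to a double bond. At the saddle point, C4, O2, C7 and H7 form a ring of four atoms. The one molecule ends as two: `N[CH:4]=O`, formamide, where C4 bears the former H7 in place of O2, and `O=[C:7]=[O:2]`, carbon dioxide, where C7 bears two double-bonded oxygens, one of them O2.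

Both barriers count from the minimum at the reactant end of the path, at B3LYP-D3(BJ)/def2-SVP in the gas phase, with geometries and harmonic frequencies of that level; in this class one molecule passes through the saddle point. To the electronic barrier is added the change in zero-point energy, the energy that a molecule's vibrations keep even at absolute zero. This step has an electronic barrier of 61.8 kcal/mol; with zero-point energy it stands at 58.4 kcal/mol: a correction of -3.4 kcal/mol. 63 steps of the class are counted: their median correction is -4.3 kcal/mol, and four of five run from -5.5 kcal/mol to -3.4 kcal/mol; this step's correction lies at the upper end of that range. An estimate for a further step of the class: its electronic barrier with 4.3 kcal/mol taken off, give or take 1.2 kcal/mol; at least four counted steps in five bear that out. Here: 61.8 kcal/mol less 4.3 kcal/mol leaves 57.5 kcal/mol, against 58.4 kcal/mol computed: 0.9 kcal/mol apart, inside the margin.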